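What could the forecaster see, and what could it not? It had the drawn structures, the bonds that change and the question asked. It could not see a single energy, length or charge from the calculation. So the first thing to establish is what the drawing itself says. The step is `FC(F)(F)c1cccc[n:2]1.Clc1ccc([C:1](=[O:6])[O:8][OH:4])cc1>>FC(F)(F)c1cccc[n+:2]1[O-:4].Clc1ccc([C:1]([OH:6])=[O:8])cc1`. As drawn, from left to right, this step is an oxidation of a pyridine at nitrogen to its N-oxide by a peracid. To name the molecules, partner A is `FC(F)(F)c1cccc[n:2]1`, which bears N2, and partner B is `[O:6]=[C:1]([O:8][OH:4])c1ccc(Cl)cc1`, which bears C1, H4, O4, O6 and O8.

The drawing can be read without any computation. In partner A the trifluoromethyl group stands on the ring carbon next to N2. In partner B the chlorine stands on the ring across from the carbon that bears C1. Two bonds form, N2-O4 and H4-O6, and two break, O4-H4 and O4-O8. On the drawing O8-C1 rises to a double bond and C1-O6 drops to a single bond.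

What could be reasoned from that alone? The forecaster reasoned that the trifluoromethyl group would pull electron density off N2. That should make the nitrogen lone pair a poorer nucleophile and raise the barrier noticeably. The forecaster argued that the chlorine would make the peracid a somewhat better oxygen donor. That should lower the barrier a little. For the saddle point, the forecaster expected a new N2-O4 bond that would be partly formed. It reasoned that the proton would still sit essentially on O4, with O4-H4 only modestly stretched. The forecaster judged that the O4-O8 cleavage would be well advanced while the proton shift would have barely begun, and it concluded that the transition state would be central.

Each of these claims needs testing, and energy comes first. Barriers are counted from the separated molecules; unless something else is named they are given in electronic energy, in the gas phase, at ωB97M-V/def2-TZVP//B3LYP-D3(BJ)/def2-SVP. What separates the two ends of the step? The calculation places between them a -18.4 kcal/mol reaction energy in electronic energy between the separate, relaxed molecules of the two sides at ωB97M-V/def2-TZVP//B3LYP-D3(BJ)/def2-SVP in the gas phase. What does each molecule pay to reach its saddle-point shape? The electronic distortion energy of partner B at B3LYP-D3(BJ)/def2-SVP in the gas phase, 35.7 kcal/mol, is larger than that of partner A, 1.5 kcal/mol. How does that cost meet the attraction between the two? The 1.5 kcal/mol of electronic energy to distort partner A, the 35.7 kcal/mol of electronic energy to distort partner B and the electronic interaction energy of -22.6 kcal/mol between them add up to the barrier of 14.6 kcal/mol in electronic energy above the separated molecules at B3LYP-D3(BJ)/def2-SVP in the gas phase. With the energies recomputed on the same geometries, the step faces a 25.2 kcal/mol barrier in electronic energy above the separated molecules at ωB97M-V/def2-TZVP//B3LYP-D3(BJ)/def2-SVP in the gas phase. The blind forecast of 21.0 kcal/mol for the barrier in electronic energy above the separated molecules at ωB97M-V/def2-TZVP//B3LYP-D3(BJ)/def2-SVP in the gas phase came out 4.2 kcal/mol too low.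

Next comes the geometry, one bond at a time. How close have N2 and O4 come? The path ends with N2-O4 at 1.28 Å at the product end of the path, while the optimised saddle point has N2-O4 at 1.77 Å at the transition state. The forecast of 1.95 Å for N2-O4 came out 0.18 Å too long.

Where is the proton at that point? The peracid starts with O4-H4 at 1.00 Å at the reactant end of the path, and the saddle point carries O4-H4 at 1.03 Å at the transition state. Concerning this bond, the forecast of 1.02 Å for O4-H4 came out 0.01 Å too short, which counts as a hit.

The other two bonds still need checking. The peracid starts with O4-O8 at 1.42 Å at the reactant end of the path, and the saddle point carries O4-O8 at 1.92 Å at the transition state. The new bond to the proton ends with H4-O6 at 0.99 Å at the product end of the path, and the saddle point has H4-O6 at 1.55 Å at the transition state.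

Is this point a true saddle, and which atoms move in its mode? The structure has a single imaginary frequency of 439i cm-1. Of the stretching of the four forming and breaking bonds in the imaginary mode, N2-O4 makes up 45%, and of the stretching of the four forming and breaking bonds in the imaginary mode, O4-O8 makes up 46%.

Which way has charge moved, and how far has each bond come? Both questions need a definition. By bond order is meant the Wiberg bond order in the IAO basis, by charge the IAO charge, at B3LYP-D3(BJ)/def2-SVP. The orbitals come first, then the charges. The gap from the HOMO of partner B to the LUMO of partner A at B3LYP-D3(BJ)/def2-SVP, 5.8 eV, is larger than the gap from the HOMO of partner A to the LUMO of partner B at B3LYP-D3(BJ)/def2-SVP, 5.5 eV. Partner A has given up 0.46 e of charge at the transition state, and partner B has taken up 0.46 e of charge at the transition state. The path starts with O8 with a charge of -0.18 e at the reactant end of the path, and then comes O8 with a charge of -0.41 e at the transition state.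

That leaves the bonds themselves, each measured against its own change. N2-O4 stands at 40% of its change in bond order, and O4-O8 stands at 57% of its change in bond order. H4-O6 stands at 26% of its change in bond order, and O4-H4 stands at 11% of its change in bond order. On average the four forming and breaking bonds stand at 33% of their change in bond order. The blind forecast that the transition state would be central does not hold: the saddle point is early.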